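Step to remember: `c12ccccc1cc([C:6](=O)/[CH:7]=[CH:2]/c1c(OC)cc(cc1)OC)c(Cl)n2.C[S-:1]>>O(C)c1cc(ccc1[C@@H:2]([S:1]C)/[CH:7]=[C:6](/[O-])c1c(nc2c(c1)cccc2)Cl)OC`

C2-S1 forms: S1 of the methanethiolate bonds to C2 of the substrate. C2-C7 turns into a single bond. C7-C6 turns into a double bond, and the double bond between C6 and its oxygen turns into a single bond. No atom leaves either partner. The negative charge is drawn on S1 on the left and on the oxygen of C6 on the right. On the right, C2 is a stereocentre carrying hydrogen, sulfur, C7 and an aromatic ring. Read left to right, the step is a conjugate addition of a thiolate to an unsaturated carbonyl compound.

Now the neighbours of the reacting atoms. C2 carries a benzene ring with two methoxy groups, one ortho and one para to the ring carbon attached to C2. C6 is the carbonyl carbon, and its other substituent is a quinoline ring. Chlorine sits on the ring carbon between the ring nitrogen and the carbon attached to C6. S1 carries only a methyl group.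

A note on terms for what comes next: Wiberg bond orders and charges were computed with GFN2-xTB.

Open questions for the transition state. How far apart are C2 and S1 there? What are the bond orders of C2-S1, C2-C7 and C7-C6? Which partner gives up charge? And then: how high is the barrier, and where does the step come out? OrbMol v2 (a neural network potential) provided both energies and geometries. The potential approximates ωB97M-V/def2-TZVPD. Energies and geometries both include a correction from a small network trained on like steps at the potential's target DFT level.

The transition state shows C2-S1 measuring 2.43 Å at the transition state. Set beside it for comparison is a C2-S1 distance of 1.90 Å at the product end.

In the saddle-point structure the calculation yields a C2-S1 bond order of 0.37 at the saddle point, a C2-C7 bond order of 1.44 and a C7-C6 bond order of 1.25.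

On the charge question, the methanethiolate has given up electron density at the saddle point, and the substrate has taken up electron density at the transition state.

Now the energies: barriers are counted from the complex of the two partners, in gas-phase electronic energy.

How high, then? This step carries a 5.1 kcal/mol barrier. The barrier counts from one arrangement and conformer of the partners, and a lower one may exist.

For the balance of the whole step, the computation shows an energy change of 0.0 kcal/mol between the two end minima. The saddle point lies below the separated partners.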